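In `F[C:4]1=[CH:2][C@@H:1](c2ccccc2)[N:8]=[N:5][CH2:7]1>>F[C:4](/[CH:2]=[CH:1]\c1ccccc1)=[CH2:7].[N:8]#[N:5]` two bonds have to be broken, C1-N8 and C7-N5, and none has to be made between atoms that were apart. The reactant is a single six-membered ring, closed through C1, N8, N5, C7, C4 and C2, with one double bond between N5 and N8 and another between C2 and C4. Each nitrogen carries one ring carbon and no other substituent. C1, next to N8, bears a phenyl group and a hydrogen and is a stereogenic centre. C7, next to N5, is a methylene carbon. Fluorine sits on C4, the alkene carbon bonded to C7, while C2, the other alkene carbon, bears a hydrogen and is bonded to C1. N5 and N8 leave the ring as dinitrogen, joined by a triple bond. What remains is an open chain of four carbons: C2-C4 drops to a single bond, C1-C2 rises to a double bond, drawn in the (Z) form, and C4-C7 rises to a double bond, with C7 now a terminal carbon and C1 no longer stereogenic.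

We have computed 48 reactions of this reaction's class ourselves and counted them into a card (a summary in numbers, counted over reactions of one class); as drawn, each of them is a retro-Diels-Alder loss of dinitrogen from a 3,6-dihydropyridazine to a diene; they all start from a 3,6-dihydropyridazine with groups beside nitrogen and on the double bond; of each the card counts the path that forms the new stereogenic double bond in the (Z) form. The level is ωB97M-V/def2-TZVP//B3LYP-D3(BJ)/def2-SVP in the gas phase, the energies are electronic, and a barrier counts from the minimum at the reactant end of the path. With 14.0 kcal/mol as their median, eight of ten of the card's barriers fall between 11.0 kcal/mol and 16.7 kcal/mol. With each member left out in turn, the median of the others misses its barrier by 2.1 kcal/mol on the mean and comes within two kcal/mol for 40% of them. Left out in its turn, this reaction is given 14.0 kcal/mol. This reaction's barrier from the calculation itself is 13.0 kcal/mol. Held against the range that eight in ten of the card's barriers fill, this barrier lies inside it. By 1.0 kcal/mol the estimate is too high: a miss smaller than the card's mean error, 2.1 kcal/mol. The card tells the two breaking bonds by their length: in each of its reactions the shorter one and the longer one; at the saddle point, the shorter breaking bond (C7-N5 here) measures 1.71 Å to 1.84 Å in eight of ten of the card's reactions, 1.80 Å by the card's estimate and 1.76 Å in the calculation; the longer breaking bond (C1-N8 here) measures 1.85 Å to 1.97 Å in eight of ten of the card's reactions, 1.88 Å by the card's estimate and 1.90 Å in the calculation.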